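`C[N:7]=[N+:8]=[N-:9].c1coc([C:5]#[CH:6])c1`

How far does a barrier differ from level to level when the structures stay the same?

Begin with the five reacting atoms that form a ring at the saddle point, N7, N8, N9, C6 and C5, in this reaction: `C[N:7]=[N+:8]=[N-:9].c1coc([C:5]#[CH:6])c1>>C[n:7]1[n:8][n:9][cH:6][c:5]1-c1ccco1`. As drawn, from left to right, this step is a 1,3-dipolar cycloaddition of an azide to an alkyne.

Read the two partners from their drawings. In `C[N:7]=[N+:8]=[N-:9]` the chain of three nitrogens carries a methyl group on N7, with a formal positive charge on N8 and a formal negative charge on N9. In `c1coc([C:5]#[CH:6])c1` the triple bond C5-C6 carries the oxygen-containing ring on C5 and a hydrogen on C6. Two bonds form, N7-C5 and N9-C6. The methyl-bearing nitrogen therefore bonds to the ring-bearing carbon, and the terminal nitrogen bonds to the carbon with the hydrogen. The bonds C5-C6, N7-N8 and N8-N9 are drawn differently on the two sides.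

The saddle point and the minima on both sides were optimised at B3LYP-D3(BJ)/def2-SVP, and each other level is a single point on those structures. How high is the saddle point at the level of the optimisation? What do the single points give? How large is each difference?

The level is B3LYP-D3(BJ)/def2-SVP in the gas phase, the energies are given in electronic energy and a barrier is counted from the separated molecules, unless something else is named. For the optimised structures, the calculation finds a barrier of 13.5 kcal/mol in electronic energy above the separated molecules at B3LYP-D3(BJ)/def2-SVP in the gas phase. The single point that changes the basis set alone brings a barrier of 17.3 kcal/mol in electronic energy above the separated molecules at B3LYP-D3(BJ)/def2-TZVP//B3LYP-D3(BJ)/def2-SVP in the gas phase. The single point that changes the functional alone brings a barrier of 17.2 kcal/mol in electronic energy above the separated molecules at ωB97X-D/def2-SVP//B3LYP-D3(BJ)/def2-SVP in the gas phase.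

Now the two ends of the step. The optimised minima give a reaction energy that comes to -76.2 kcal/mol in electronic energy between the separate, relaxed molecules of the two sides at B3LYP-D3(BJ)/def2-SVP in the gas phase. With the change of basis set, the single points give a reaction energy that comes to -67.9 kcal/mol in electronic energy between the separate, relaxed molecules of the two sides at B3LYP-D3(BJ)/def2-TZVP//B3LYP-D3(BJ)/def2-SVP in the gas phase. With the change of functional, they give a reaction energy that comes to -82.9 kcal/mol in electronic energy between the separate, relaxed molecules of the two sides at ωB97X-D/def2-SVP//B3LYP-D3(BJ)/def2-SVP in the gas phase.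

Return to the barrier and set each single point beside the level of the optimisation. For the change of basis set, with B3LYP-D3(BJ)/def2-SVP as the reference, B3LYP-D3(BJ)/def2-TZVP//B3LYP-D3(BJ)/def2-SVP gives a barrier, counted from the separated molecules, that is 3.8 kcal/mol higher, in electronic energy in the gas phase. For the change of functional, with B3LYP-D3(BJ)/def2-SVP as the reference, ωB97X-D/def2-SVP//B3LYP-D3(BJ)/def2-SVP gives a barrier, counted from the separated molecules, that is 3.7 kcal/mol higher, in electronic energy in the gas phase.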